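The bonds to make in `CC(=O)OC[C:1](=[C:9]=[O:3])[C:5](C)=[O:10].C[C:8]#[C:6]C>>CC(=O)OC[c:1]1[c:9](=[O:3])[c:6](C)[c:8](C)[o:10][c:5]1C` are O10-C8 and C9-C6, and nothing has to break outright, though several bonds change order in the same step. The step drawn here, read from left to right, is a [4+2] cycloaddition of an alpha-oxoketene with an alkyne to a 4H-pyran-4-one. The ketene `CC(=O)OC[C:1](=[C:9]=[O:3])[C:5](C)=[O:10]` has its reactive unit on C1: a double bond from C1 to C9 and another from C9 to O3. C1 also bears two groups. One is an acetyl group, whose carbonyl carbon is C5, doubly bonded to O10 and carrying a methyl group. The other is an acetoxymethyl group: a methylene carbon on C1, joined through an oxygen to an ester carbonyl with its own methyl group. That ester stays as it is on both sides of the arrow. Four atoms of the ketene end up in the new ring: O10, C5, C1 and C9, joined in that order. The alkyne `C[C:8]#[C:6]C` supplies the other two, C8 and C6, which are joined by a triple bond and carry one methyl group each. O10 bonds to C8, and C9 bonds to C6. C5-C1 rises to a double bond. O10-C5 drops to a single bond, C1-C9 drops to a single bond, and C8-C6 drops to a double bond. O3 stays on C9 as a carbonyl oxygen, drawn with a double bond on both sides. No hydrogen moves: every hydrogen sits on a methyl or methylene carbon throughout. What is new in `CC(=O)OC[c:1]1[c:5](C)[o:10][c:8](C)[c:6](C)[c:9]1=[O:3]` is a six-membered ring with O10 between C5 and C8 and with C9 as its ketone carbon. C5, C6 and C8 each bear a methyl group, and C1 bears the acetoxymethyl group. Counted from the separated molecules: electronic energies, gas phase, geometries from B3LYP-D3(BJ)/def2-SVP throughout. The barrier of this step: 14.6 kcal/mol at B3LYP-D3(BJ)/def2-SVP; 21.9 kcal/mol at ωB97M-V/def2-TZVP; the move, +7.3 kcal/mol. Its class, 127 steps computed alike, has a median of +7.4 kcal/mol for that change, with eight of ten from +6.1 kcal/mol to +8.2 kcal/mol: this step lies inside that span. For a next step of this class computed alike: add the class's median to the barrier at B3LYP-D3(BJ)/def2-SVP and allow for 1.3 kcal/mol: in eight of ten or more of these steps the sum lay that near the barrier at ωB97M-V/def2-TZVP. This step's own sum, 22.0 kcal/mol, misses its barrier at ωB97M-V/def2-TZVP by 0.1 kcal/mol: within the allowance; with nothing added the two barriers lie 7.3 kcal/mol apart; this step is one of the 127 steps counted.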